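`C[Si:1](C)(C)[C@@H:9]1[CH:5]=[CH:8][CH:4]=[C:2]1c1ccco1>>C[Si:1](C)(C)[C:2]1(c2ccco2)[CH:9]=[CH:5][CH:8]=[CH:4]1`

`C[Si:1](C)(C)[C@H:9]1[CH:5]=[CH:8][CH:4]=[C:2]1[N+](=O)[O-]>>C[Si:1](C)(C)[C:2]1([N+](=O)[O-])[CH:9]=[CH:5][CH:8]=[CH:4]1`

The pair shown is made of two reactions of a single class: from left to right as drawn, a [1,5]-sigmatropic shift of a silyl group around a cyclopentadiene ring each time.

The single change between the two reactions is the group on C2: a 2-furyl ring in the 2-furyl member, a nitro group in the nitro member. On the left-hand side of each reaction stands a five-membered carbon ring in which C9 is the saturated carbon and carries the trimethylsilyl group through Si1, and C2, its ring neighbour, is a doubly bonded carbon. On the right-hand side stands the isomer in which C2 is the saturated ring carbon, bearing both the trimethylsilyl group and the varied group. In both members the right-hand side has the new bond Si1-C2, and Si1-C9 is lost. C9-C5 rises to a double bond, as does C4-C8; C2-C4 drops to a single bond, as does C8-C5. The varied group stands on C2 on both sides, directly on an atom whose bonds change. On the left-hand side that atom is next to C9, the carbon bearing silicon; on the right-hand side it is bonded to Si1 itself.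

One definition serves both members: right-hand side less left-hand side, taken between the reactant and the product, each at its lowest located minimum; reaction energies are ranked with their signs, the more negative being the lower, and not ranked at 1.0 kcal/mol or less apart; neither the level nor the medium changes: each number is a reaction energy at B3LYP-D3(BJ)/def2-SVP in the gas phase; neither kind of energy has structures of its own: structures and harmonic frequencies are those of B3LYP-D3(BJ)/def2-SVP; free energy is meant at 298.15 K, with each molecule as an ideal gas at 1 atm.

In electronic energy the reaction energy of the 2-furyl member is 7.5 kcal/mol and that of the nitro member 4.6 kcal/mol, so that the nitro member lies 2.9 kcal/mol lower.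

The reaction energies in free energy are 7.8 kcal/mol (the 2-furyl member) and 4.7 kcal/mol (the nitro member); the difference comes to 3.1 kcal/mol, and the lower value belongs to the nitro member.

On paper, the nitro member's reaction forwards and the 2-furyl member's backwards add up to an exchange, whose energy is the nitro member's reaction energy less the 2-furyl member's.

The shifts from electronic energy to free energy are +0.3 kcal/mol (the 2-furyl member) and +0.1 kcal/mol (the nitro member); that takes the difference from -2.9 kcal/mol to -3.1 kcal/mol: a change of 0.2 kcal/mol.

For this class the count runs over 127 pairs, which draw on 106 reactions: the median sizes are 0.3 kcal/mol for the shift of a reaction energy and 0.4 kcal/mol for the change of a difference; in eight pairs out of ten the change stays at 0.7 kcal/mol or less; 108 pairs can be ranked in electronic energy, and in free energy the ranking is unchanged in 98, reversed in none and lost, as too close, in 10; this pair is part of that count.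

For one more pair from the class, carry the difference in electronic energy over unchanged; eight times out of ten the difference in free energy lies within 0.7 kcal/mol of that; the ranking is kept in 98 of 108 ranked pairs; here the difference is no steadier than a single reaction energy, whose median shift is 0.3 kcal/mol against 0.4 kcal/mol; the counts compare one setting with the other and give no verdict on the harmonic treatment.

In this pair the difference changes by 0.2 kcal/mol, within the rule's 0.7 kcal/mol; the ranking is the same both times: the nitro member lies lower in electronic energy and in free energy.

How often such an estimate holds was counted on some computed cases of the class; for further cases it may hold less often.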